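Which of the two new bonds gets going first when these two molecules meet? The reaction as drawn is `c1ccc([C:4]#[N+:3][CH2-:6])cc1.C[C@H](Br)[CH:1]=[O:2]>>C[C@H](Br)[C@@H:1]1[C:4](c2ccccc2)=[N:3][CH2:6][O:2]1`. The step drawn here, read from left to right, is a 1,3-dipolar cycloaddition of a nitrile ylide to a carbonyl group. Partner A is `[CH2-:6][N+:3]#[C:4]c1ccccc1`, which bears N3, C4 and C6, and partner B is `C[C@H](Br)[CH:1]=[O:2]`, which bears C1 and O2.

Start with the drawing. Partner A is a chain of three atoms: C4 with a phenyl ring on it, then N3 with the formal plus charge, then C6, a methylene end with the formal minus charge. Partner B has a carbon-oxygen double bond between C1 and O2. C1 carries one hydrogen and a carbon that bears bromine and a methyl group, so the bromine is one atom away from the reacting centre. Two bonds form, C4-C1 and C6-O2. C1-O2 drops to a single bond in the same step, and N3-C4 drops from a triple to a double bond. The product on the right is a five-membered ring holding one oxygen and one nitrogen.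

That leaves several open questions. Do the two new bonds form at the same pace, or does one run ahead? Which partner hands electrons to the other? What does it cost to bend each molecule into shape, and how high is the climb?

Take the geometry. The optimised saddle point shows C4-C1 at 2.11 Å and C6-O2 at 2.40 Å at the transition state. The finished ring has C4-C1 measuring 1.53 Å at the product end of the path and C6-O2 measuring 1.43 Å.

How far has each bond come? Charges are IAO charges and bond orders are Wiberg bond orders in the IAO basis, at B3LYP-D3(BJ)/def2-SVP. The calculation finds C4-C1 with a bond order of 0.40 at the transition state and C6-O2 with a bond order of 0.17. C4-C1 stands at 36% of its change in bond order, and C6-O2 stands at 16% of its change in bond order. At the transition state, C4-C1 is further along than C6-O2, and along the path C4-C1 changes before C6-O2. Of the bonds already in place, the structure has C1-O2 with a bond order of 1.58 at the transition state and C6-N3 with a bond order of 1.60. For the pair of forming bonds, the computed structure has a synchronicity of 0.61 at the transition state. The path has a single stage, and this is an early transition state.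

Now for the direction of electron flow. Partner A has given up 0.30 e of charge at the transition state, and partner B has taken up 0.30 e of charge at the transition state. On the orbital side, the gap from the HOMO of partner A to the LUMO of partner B at B3LYP-D3(BJ)/def2-SVP, 3.8 eV, is smaller than the gap from the HOMO of partner B to the LUMO of partner A at B3LYP-D3(BJ)/def2-SVP, 5.9 eV.

Now the energies. What follows is free energy (low modes after Grimme, 1 atm) at PBE0-D3(BJ)/def2-SVP on geometries from B3LYP-D3(BJ)/def2-SVP in the gas phase wherever nothing else is named, with each barrier counted from the separated molecules. To reach its shape in the saddle point, partner A pays an electronic distortion energy of partner A of 9.9 kcal/mol at B3LYP-D3(BJ)/def2-SVP in the gas phase. Partner B, for its part, pays an electronic distortion energy of partner B of 10.9 kcal/mol at B3LYP-D3(BJ)/def2-SVP in the gas phase. Against these costs stands an electronic interaction energy of -25.8 kcal/mol between the two distorted partners at the transition state at B3LYP-D3(BJ)/def2-SVP in the gas phase.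

How high is the climb from the two starting molecules? The calculation puts it at a barrier in free energy (low modes after Grimme, 1 atm) above the separated molecules at PBE0-D3(BJ)/def2-SVP//B3LYP-D3(BJ)/def2-SVP in the gas phase that comes to 9.5 kcal/mol. Where does the step end? The ring closes with a reaction energy in free energy (low modes after Grimme, 1 atm) between the separate, relaxed molecules of the two sides at PBE0-D3(BJ)/def2-SVP//B3LYP-D3(BJ)/def2-SVP in the gas phase that comes to -46.9 kcal/mol.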